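`C[C@@H:2]1[CH2:3][C:8](CC#N)=[N:1]1>>C/[CH:2]=[N:1]\[C:8](CC#N)=[CH2:3]`

`C[C@@H:2]1[CH2:3][C:8]([N+](=O)[O-])=[N:1]1>>C/[CH:2]=[N:1]\[C:8]([N+](=O)[O-])=[CH2:3]`

The pair shown is made of two reactions of a single class: from left to right as drawn, a four-electron ring opening of a 1-azetine each time.

The two reactions differ in one group: the cyanomethyl member carries a cyanomethyl group where the nitro member carries a nitro group. The left-hand side of each reaction is a four-membered ring holding one carbon-nitrogen double bond, and the right-hand side is an open chain holding two double bonds. In the ring, N1 is double-bonded to C8 and singly bonded to C2, and C3 links C2 to C8. C3-C2 breaks. C3-C8 rises to a double bond, which makes C3 a methylene end. N1-C2 rises to a double bond, and C8-N1 drops to a single bond. On both sides the changed group stands on C8, an atom whose bonds change. In the cyanomethyl member, a methylene carbon joins C8 to the cyano group; in the nitro member, the nitro nitrogen is bonded to C8.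

The reaction energies compared are electronic ones, from the single level B3LYP-D3(BJ)/def2-SVP; two reaction energies within 1.0 kcal/mol of each other are too close to call; otherwise the more negative one is named as the lower; either member's reaction energy is a difference between the reactant and the product, each at its lowest located minimum: right-hand side less left-hand side; the same structures, those optimised in the gas phase, are used in both media.

The cyanomethyl member's reaction energy in the gas phase amounts to -5.9 kcal/mol, the nitro member's to -8.8 kcal/mol; the two differ by 2.9 kcal/mol, with the nitro member the lower.

Taken in a conductor-like polarizable continuum model of toluene, the reaction energy is -5.3 kcal/mol in the cyanomethyl member's case and -7.9 kcal/mol in the nitro member's, so that the nitro member lies 2.6 kcal/mol lower.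

The nitro member's reaction energy less the cyanomethyl member's equals the energy of an exchange on paper, in which the nitro member's reaction runs forwards and the cyanomethyl member's backwards.

Between the gas phase and the conductor-like model of toluene the shifts in reaction energy are +0.6 kcal/mol for the cyanomethyl member, +0.9 kcal/mol for the nitro member; the difference between the two changes by 0.3 kcal/mol, from -2.9 kcal/mol to -2.6 kcal/mol.

Within the class (313 counted pairs from 264 reactions), by size, reaction energies shift by 0.5 kcal/mol in the median and differences change by 0.2 kcal/mol; eight in ten differences change by no more than 0.5 kcal/mol; for the 232 pairs that can be ranked in the gas phase, the ranking in the conductor-like model of toluene is the same in 225, reversed in none and too close to call in 7; that count includes this pair.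

For one more pair from the class, take the difference in the conductor-like model of toluene to be its value in the gas phase: within 0.5 kcal/mol of that value eight times out of ten; the lower member stays the lower in 225 of 232 pairs that can be ranked; the 0.2 kcal/mol of a difference compares with 0.5 kcal/mol for a reaction energy on its own: at least double; the accuracy of the continuum model is not what these counts test.

In this pair the difference changes by 0.3 kcal/mol, within the rule's 0.5 kcal/mol; the nitro member stays the lower member, in the gas phase and in the conductor-like model of toluene.

How often such an estimate holds was counted on some computed cases of the class; for further cases it may hold less often.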